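In `C[C:2]1=[C:3](c2cc(F)cc(F)c2)[CH2:1]S[CH2:7]1` a sulfur atom joins two ring carbons, C1 and C7, and each of them carries two hydrogens. C1 stands next to C3, which bears the difluorophenyl group. C7 stands next to C2, which bears the methyl group. C2 and C3 share the double bond of the five-membered ring.

What leaves the ring? The step is drawn as `C[C:2]1=[C:3](c2cc(F)cc(F)c2)[CH2:1]S[CH2:7]1>>C[c:2]1[c:3](-c2cc(F)cc(F)c2)[cH:1]s[cH:7]1.[H][H]`. H1-C1 breaks, C7-H7 breaks, and H1-H7 forms. The step drawn here, read from left to right, is a loss of dihydrogen from a five-membered ring (a 1,4-elimination across the ring).

How high should the climb be? The forecaster pictured the two hydrogens leaving together. It reasoned that this departure would be geometrically demanding, and that no charge separation would ease it. The methyl and difluorophenyl groups were expected to do little at the transition state. It expected a barrier typical of hydrogen loss from cyclic dienes.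

And should the step pay for itself? The forecaster reasoned that making the ring aromatic should drive the reaction, but that breaking two carbon-hydrogen bonds for one hydrogen molecule should cost more. It expected a net cost in electronic energy, eased by conjugation of the aryl group with the newly aromatic ring.

What does the calculation say of the climb? Here the level is ωB97M-V/def2-TZVP//B3LYP-D3(BJ)/def2-SVP in the gas phase, energies are told in electronic energy and a barrier is measured from the reactant at its lowest located minimum, save where something else is named. On this footing the saddle point stands at a 62.7 kcal/mol barrier at ωB97M-V/def2-TZVP//B3LYP-D3(BJ)/def2-SVP in the gas phase, in electronic energy, above the reactant at its lowest located minimum. The blind forecast of 47.0 kcal/mol for the barrier in electronic energy above the reactant at its lowest located minimum at ωB97M-V/def2-TZVP//B3LYP-D3(BJ)/def2-SVP in the gas phase turned out 15.7 kcal/mol too low.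

Which kind of energy is meant? The first correction gives a 58.0 kcal/mol barrier at ωB97M-V/def2-TZVP//B3LYP-D3(BJ)/def2-SVP in the gas phase, in electronic energy with zero-point energy, above the reactant at its lowest located minimum. The next gives a 57.5 kcal/mol barrier at ωB97M-V/def2-TZVP//B3LYP-D3(BJ)/def2-SVP in the gas phase, in enthalpy, above the reactant at its lowest located minimum.

The free energy of activation is the difference in free energy between the saddle point and the reactant, the quantity that governs a rate. The calculation returns a 58.8 kcal/mol barrier at ωB97M-V/def2-TZVP//B3LYP-D3(BJ)/def2-SVP in the gas phase, in free energy (harmonic, 1 atm), above the reactant at its lowest located minimum. Another treatment of the low modes yields a 58.5 kcal/mol barrier at ωB97M-V/def2-TZVP//B3LYP-D3(BJ)/def2-SVP in the gas phase, in free energy (low modes after Grimme, 1 atm), above the reactant at its lowest located minimum. The other standard state gives a 58.8 kcal/mol barrier at ωB97M-V/def2-TZVP//B3LYP-D3(BJ)/def2-SVP in the gas phase, in free energy (harmonic, 1 M), above the reactant at its lowest located minimum. With both changes comes a 58.5 kcal/mol barrier at ωB97M-V/def2-TZVP//B3LYP-D3(BJ)/def2-SVP in the gas phase, in free energy (low modes after Grimme, 1 M), above the reactant at its lowest located minimum.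

From where does the count start? Every barrier so far starts at the reactant at its lowest located minimum. The minimum at the reactant end of the path is a starting point of its own, and from it the calculation has a 62.6 kcal/mol barrier at ωB97M-V/def2-TZVP//B3LYP-D3(BJ)/def2-SVP in the gas phase, in electronic energy, above the minimum at the reactant end of the path.

Where does the step lead? The path closes on a 14.9 kcal/mol reaction energy at ωB97M-V/def2-TZVP//B3LYP-D3(BJ)/def2-SVP in the gas phase, in electronic energy, between the minima at the two ends of the path. The geometry's own level has a 14.7 kcal/mol reaction energy at B3LYP-D3(BJ)/def2-SVP in the gas phase, in electronic energy, between the minima at the two ends of the path. The free molecules show a 16.5 kcal/mol reaction energy at ωB97M-V/def2-TZVP//B3LYP-D3(BJ)/def2-SVP in the gas phase, in electronic energy, between the separate, relaxed molecules of the two sides. The blind forecast of 8.0 kcal/mol for the reaction energy in electronic energy between the separate, relaxed molecules of the two sides at ωB97M-V/def2-TZVP//B3LYP-D3(BJ)/def2-SVP in the gas phase turned out 8.5 kcal/mol too low.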